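`C/[N:1]=[CH:4]/[C:2]([N+](=O)[O-])=[CH:8]\[O:9][C:3](C)=O`

One group separates the two reactions: the carbon C2 bears a nitro group in one structure and an ethoxy group in the other. The nitro member is drawn as `C/[N:1]=[CH:4]/[C:2]([N+](=O)[O-])=[CH:8]\[O:9][C:3](C)=O>>C[N:1](/[CH:4]=[C:2](/[N+](=O)[O-])[CH:8]=[O:9])[C:3](C)=O`, and the ethoxy member starts from `CCO[C:2](/[CH:4]=[N:1]/C)=[CH:8]/[O:9][C:3](C)=O`.

What has to be read off the drawings? In both, the acetyl carbon C3 sits on O9, at one end of a chain that runs from N1 through C4, C2 and C8 to O9. N1-C3 forms and O9-C3 breaks in the same step, and the acetyl group ends up on nitrogen. The drawn double bonds shift as well: C4-C2 and C8-O9 rise to double bonds, while N1-C4 and C2-C8 drop to single bonds. C2 belongs to neither the forming nor the breaking bond. The varied group stands outside the reacting atoms, with C4 between C2 and N1, and C8 between C2 and O9.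

Does a group in that position reach the barrier at all? And if it does, what happens at the transition state? An energy needs its convention. The level is ωB97M-V/def2-TZVP//B3LYP-D3(BJ)/def2-SVP in the gas phase and the energies are given in electronic energy, unless something else is named; a barrier is counted from the reactant at its lowest located minimum. On the barrier itself, from the nitro member to the ethoxy member the barrier in electronic energy above the reactant at its lowest located minimum at ωB97M-V/def2-TZVP//B3LYP-D3(BJ)/def2-SVP in the gas phase goes up by 7.9 kcal/mol, from 7.9 kcal/mol to 15.8 kcal/mol.

A barrier is one number, and the saddle points behind the two numbers still have to be inspected. Two terms need defining for that. By bond order is meant the Wiberg bond order in the IAO basis, by charge the IAO charge, at B3LYP-D3(BJ)/def2-SVP. Where on the path does each saddle point lie? In the calculation, the transition state is early in both members. How far have N1-C3 and O9-C3 come, and what charges do N1 and C3 carry there? The two members are about the same in the mean share of their change in bond order that the two forming and breaking bonds have made, the charge on N1 and the charge on C3, all at the transition state.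

Further quantities remain to be examined. Does O9, the atom that C3 departs from, carry the same charge in both? The optimised structures show O9 with a charge of -0.34 e at the transition state of the nitro member and O9 with a charge of -0.36 e at the transition state of the ethoxy member. How evenly do the two bonds change? The calculation has a synchronicity of 0.93 at the transition state of the nitro member, beside a synchronicity of 0.88 at the transition state of the ethoxy member.

Where does each step end? The reaction energy in electronic energy between the separate, relaxed molecules of the two sides at ωB97M-V/def2-TZVP//B3LYP-D3(BJ)/def2-SVP in the gas phase for the nitro member, -11.0 kcal/mol, is lower than that for the ethoxy member, -5.0 kcal/mol. As a check on the method, the barrier in electronic energy above the reactant at its lowest located minimum at B3LYP-D3(BJ)/def2-SVP in the gas phase for the ethoxy member, 13.9 kcal/mol, is higher than that for the nitro member, 5.0 kcal/mol.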